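Start with what the drawings show. In `C=CC[N+:7](=[CH2:5])[O-:2]` the nitrogen N7 carries an allyl group, a positive formal charge, a double bond to the methylene carbon C5 and a single bond to the negatively charged oxygen O2. In `C[C:8]([N+](=O)[O-])=[CH2:6]` the carbon C8 bears a methyl group and a nitro group and is doubly bonded to the methylene carbon C6. The product `C=CC[N:7]1[CH2:5][CH2:6][C@:8](C)([N+](=O)[O-])[O:2]1` is a ring of five atoms as drawn, with methyl and nitro both on C8, next to the ring oxygen.

Which bonds have to change? C5-C6 forms and O2-C8 forms. C5-N7 drops to a single bond, and C6-C8 drops to a single bond as well. At the saddle point, which the calculation finds in the exo arrangement, the reacting atoms form a ring of five atoms.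

A sceptic asks next what exactly any barrier for this step refers to. The convention has to be fixed before a number is quoted: barriers are counted from the separated molecules; unless something else is named they are given in electronic energy, in the gas phase, at B3LYP-D3(BJ)/def2-SVP. All geometries were optimised at B3LYP-D3(BJ)/def2-SVP; every other level is a single point on them.

How high is the saddle point at the geometry's own level? The optimised structures yield a barrier of 0.4 kcal/mol in electronic energy above the separated molecules at B3LYP-D3(BJ)/def2-SVP in the gas phase. What does the step release there? The answer is a reaction energy in electronic energy between the separate, relaxed molecules of the two sides at B3LYP-D3(BJ)/def2-SVP in the gas phase that comes to -37.4 kcal/mol.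

How much of that number belongs to this level alone? Keep the name of the method and change the basis set. The single points then yield a barrier of 6.2 kcal/mol in electronic energy above the separated molecules at B3LYP-D3(BJ)/def2-TZVP//B3LYP-D3(BJ)/def2-SVP in the gas phase. As for the shift, going from B3LYP-D3(BJ)/def2-SVP to B3LYP-D3(BJ)/def2-TZVP//B3LYP-D3(BJ)/def2-SVP, in electronic energy in the gas phase, raises the barrier, counted from the separated molecules, by 5.8 kcal/mol. The accompanying result for the whole step is a reaction energy in electronic energy between the separate, relaxed molecules of the two sides at B3LYP-D3(BJ)/def2-TZVP//B3LYP-D3(BJ)/def2-SVP in the gas phase that comes to -29.7 kcal/mol.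

What do the two remaining levels say? The next one in line gives a barrier of 1.9 kcal/mol in electronic energy above the separated molecules at M06-2X/6-31G(d)//B3LYP-D3(BJ)/def2-SVP in the gas phase. Against the geometry's own level, going from B3LYP-D3(BJ)/def2-SVP to M06-2X/6-31G(d)//B3LYP-D3(BJ)/def2-SVP, in electronic energy in the gas phase, raises the barrier, counted from the separated molecules, by 1.5 kcal/mol. For the whole step it has a reaction energy in electronic energy between the separate, relaxed molecules of the two sides at M06-2X/6-31G(d)//B3LYP-D3(BJ)/def2-SVP in the gas phase that comes to -47.2 kcal/mol.

The fourth level brings a barrier of 7.4 kcal/mol in electronic energy above the separated molecules at M06-2X/def2-TZVP//B3LYP-D3(BJ)/def2-SVP in the gas phase, and with it a reaction energy in electronic energy between the separate, relaxed molecules of the two sides at M06-2X/def2-TZVP//B3LYP-D3(BJ)/def2-SVP in the gas phase that comes to -39.4 kcal/mol. Here, going from B3LYP-D3(BJ)/def2-SVP to M06-2X/def2-TZVP//B3LYP-D3(BJ)/def2-SVP, in electronic energy in the gas phase, raises the barrier, counted from the separated molecules, by 7.0 kcal/mol.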